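`[Rh+2:5]<-1<-2<-3<-4(<-[n:2]5c6c(cccn6)c(Nc6cc(ccc6)F)nc5-c5cccc[cH:6]5)([O:1]C(C(C)(C)C)=[O:4])<-[c]5(C)[c]1(C)[c-]2([c]4([c]53C)C)C>>[Rh+2:5]<-1<-2<-3<-4<-5([c:6]6ccccc6-c6nc(Nc7cccc(c7)F)c7cccnc7[n:2]65)(<-[O:1]=C([OH:4])C(C)(C)C)<-[c-]5(C)[c]4(C)[c]3([c]2(C)[c]15C)C` Start at the fluorine, which sits on a benzene ring meta to an amine nitrogen. That nitrogen carries one hydrogen and joins a carbon of a fused pair of six-membered rings, which hold three ring nitrogens between them. The carbon between two of those nitrogens bears a second benzene ring, and one ortho carbon of that ring, C6, carries H6. The neighbouring ring nitrogen, N2, is the atom that reaches Rh5. On the far side of the metal, O1 leads to a carboxyl carbon that carries a tert-butyl group and whose other oxygen, O4, stands free. In the starting complex Rh5 bears pentamethylcyclopentadienyl and pivalate. Though it is not drawn, at the start C6 is in contact with Rh5. The step is a carbon-hydrogen cleavage at rhodium in which a bound carboxylate takes the hydrogen. In the drawing Rh5-C6 and H6-O4 form while C6-H6 breaks. OrbMol v2 (a neural network potential) yielded coordinates and energies. The whole carries one positive charge overall, and no counterion was included. Opening the carboxylate chelate comes before this step and is not in the barrier.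

The forecaster had the drawing, the type of step and a note on the start, and no number. It took the metal for an electron-poor cationic rhodium centre under a strongly donating ring of methyl-bearing carbons, with N2 steering the ortho carbon C6 towards Rh5. With C6 already touching Rh5, it reasoned that much of the cost of bringing the carbon-hydrogen bond to the metal had been paid, and that the free oxygen O4 of the singly held pivalate could swing towards H6. It therefore pictured a compact six-membered transfer with a modest barrier, allowing for some strain from twisting the aryl ring into the forming five-membered metallacycle and for crowding against the ring methyls, and it set the remote fluoroaniline arm aside. It weighed the strong metal-aryl bond gained against the metal-carboxylate ionic bond lost, with neutral pivalic acid staying on through its carbonyl O1, and judged the step mildly downhill. At the transition state it pictured the metal-carbon bond as nearly formed and the carbon-hydrogen bond as clearly stretched, with the proton roughly midway but closer to carbon.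

OrbMol v2 aims to copy ωB97M-V/def2-TZVPD; a small network taught at that level on similar steps corrected its electronic energies. Zero-point energy is missing from the electronic energies, while a hydrogen moves in this step. The measure is gas-phase electronic energy, from the starting form. The computation finds an activation barrier of 8.6 kcal/mol. One initial conformer stands behind the barrier. For the barrier the guess came to 10.0 kcal/mol, 1.4 kcal/mol too high. The second minimum sits 7.5 kcal/mol below the first, which leaves 16.1 kcal/mol for the reverse step. On the end minus the start the forecaster said -4.0 kcal/mol, which is 3.5 kcal/mol too high.

The geometries come next, beginning at the metal. Rh5-C6 passes from 2.62 Å in the reactant form to 2.22 Å at the transition state and to 2.04 Å in the product form. For Rh5-C6 at the saddle point the guess stood at 2.16 Å, 0.06 Å too short. C6-H6 runs from 1.09 Å in the reactant form to 1.34 Å at the transition state. For C6-H6 in the transition structure the guess came to 1.38 Å, 0.04 Å too long. H6-O4 is 1.32 Å at the saddle and 0.98 Å in the product form. At the saddle point the angle C6-H6-O4 comes to 162°. The remaining contacts at the metal complete the picture. Rh5-O1 moves from 2.05 Å in the reactant form to 2.10 Å at the saddle and to 2.17 Å in the product form. Rh5-N2 is 2.12 Å in the reactant form, 2.11 Å at the saddle and 2.10 Å in the product form. The angle N2-Rh5-C6 is 76° at the saddle point and 78° in the product form. The angle O1-Rh5-C6 measures 101° at the saddle.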